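`CC(=O)OC[C:2](=[O:7])[CH:9]=[C:4]=[O:1].[CH:10]#[CH:6]`

Notes on one step, for later. Bonds to make: O7-C10 and C4-C6, in the reaction `CC(=O)OC[C:2](=[O:7])[CH:9]=[C:4]=[O:1].[CH:10]#[CH:6]>>CC(=O)OC[c:2]1[o:7][cH:10][cH:6][c:4](=[O:1])[cH:9]1`. The step drawn here, read from left to right, is a [4+2] cycloaddition of an alpha-oxoketene with an alkyne to a 4H-pyran-4-one.

Read the drawing atom by atom. In the alpha-oxoketene `CC(=O)OC[C:2](=[O:7])[CH:9]=[C:4]=[O:1]`, C2 is the ketone carbon, double-bonded to O7, and it carries the side chain, a methylene joined to the oxygen of the acetate ester. C9 holds one hydrogen and stands between C2 and C4. C4 is the ketene carbon, double-bonded to both C9 and O1. The alkyne `[CH:10]#[CH:6]` brings C10 and C6, joined by a triple bond, each with one hydrogen. The acetate ester group carries no labels, and none of its bonds changes in the drawing.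

Each new bond joins one end of the chain O7, C2, C9, C4 to one end of the alkyne: O7 to C10, and C4 to C6. The product `CC(=O)OC[c:2]1[cH:9][c:4](=[O:1])[cH:6][cH:10][o:7]1` has a six-membered ring. Going round it: O7, C2, C9, C4, C6, C10. O1 stays outside it, on C4. As drawn, O7-C2 drops to a single bond, C9-C4 drops to a single bond, and C2-C9 rises to a double bond. C10-C6 ends as a double bond in the ring.

Two conventions for the numbers. Unless something else is named, an energy here is an electronic energy at B3LYP-D3(BJ)/def2-SVP in the gas phase, and a barrier is counted from the complex of the two partners. By bond order is meant the Wiberg bond order in the IAO basis, by charge the IAO charge.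

The atoms to watch are O7, C10, C4 and C6: 1% into the stretch of the path in which the bonds change, the electronic energy at B3LYP-D3(BJ)/def2-SVP in the gas phase stands at 12.8 kcal/mol above the complex of the two partners; O7-C10 is 2.40 Å long (bond order 0.05), C4-C6 is 2.47 Å long (0.08).

Where does the transition state lie? The transition state lies at 31% of the stretch of the path in which the bonds change.

How high is that saddle point? The calculation gives a barrier of 19.3 kcal/mol in electronic energy above the complex of the two partners at B3LYP-D3(BJ)/def2-SVP in the gas phase. Right beside it stands a barrier of 25.2 kcal/mol in electronic energy above the complex of the two partners at ωB97M-V/def2-TZVP//B3LYP-D3(BJ)/def2-SVP in the gas phase.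

How far have the two forming bonds come at the transition state? The two forming bonds have made 23% of their change in bond order at the transition state, on average: by that measure (under 40% early, over 60% late) it is early; where it lies on the way, in per cent of the stretch, is another measure. The path has a single stage.

Then O7-C10 and C4-C6 once again: 75% into the stretch of the path in which the bonds change, the electronic energy at B3LYP-D3(BJ)/def2-SVP in the gas phase stands at 14.7 kcal/mol below the complex of the two partners; O7-C10 is 1.78 Å long (bond order 0.77), C4-C6 is 1.63 Å long (0.90). The point at 75% of that stretch is not the path's end: its energy stands 43.3 kcal/mol above the minimum at the product end of the path. For the whole step the calculation has a reaction energy of -58.0 kcal/mol in electronic energy between the minima at the two ends of the path at B3LYP-D3(BJ)/def2-SVP in the gas phase.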